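The forecaster could see the drawn structures, the list of bonds that change and the question asked; it could see no number from the calculation. The reactant is `C=[CH:2][O:9][N:6](O)[O:4]C`, and the products are `C=[CH:2][O:4]C` and `O[N:6]=[O:9]`. In the reactant, N6 carries three oxygen atoms: O9, which is bonded to the vinyl carbon C2, the methoxy oxygen O4, and a hydroxyl oxygen that takes no part. Set against the products, C2-O4 forms, C2-O9 breaks and N6-O4 breaks. The four atoms C2, O9, N6 and O4 make up a ring of four at the transition state.

The forecaster reasoned that a four-membered ring of this kind forces the angles at C2 and N6 away from their usual values. It thought that the orbital overlap for the bridging oxygen would be poor. Against this, the forecaster argued that the nitrogen-oxygen single bonds are weak and easily cleaved. It expected a strong pull from the new nitrogen-oxygen double bond and from the enol ether. The forecaster judged that the vinyl group would help somewhat through conjugation with the new carbon-oxygen bond. Weighing these against each other, the forecaster concluded that the barrier should be high without being extreme for a four-centre step.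

On geometry, the forecaster pictured bond making and bond breaking as about equally advanced. It expected C2-O4 to be stretched beyond an ordinary ether bond, and it expected N6-O4 to be clearly elongated. The forecaster reasoned that the energy release would pull the structure toward neither side, so it guessed a central transition state.

Bond orders (Wiberg, IAO basis) and IAO charges are ours, at B3LYP-D3(BJ)/def2-SVP on the geometries of the RGD1 data set. The saddle point and the energies are that set's own: electronic energies at B3LYP-D3/TZVP in the gas phase, each side as the set optimised it, each molecule on its own. The set assigned the saddle point to this reaction with a trained classifier, and it reports no path followed from it at a DFT level.

For the geometry of the four-membered ring, the calculation gives 1.79 Å for C2-O4 and 1.66 Å for C2-O9 and 1.83 Å for N6-O4 at the transition state. The matching bond orders are C2-O4 with a bond order of 0.48, C2-O9 with a bond order of 0.60 and N6-O4 with a bond order of 0.52. The fourth side of the ring shows N6-O9 with a bond order of 1.21. On how much of its change each bond has made: C2-O4 has made 45% of its change in bond order, and N6-O4 has made 47% of its change in bond order. For the remaining bond, C2-O9 has made 41% of its change in bond order. Over the ring as a whole, the three forming and breaking bonds have made 44% of their change in bond order on average. The charges in the ring come out as 0.14 e on C2 and 0.25 e on N6, with -0.32 e on O9 and -0.33 e on O4.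

Now the energies. The calculation gives a 49.4 kcal/mol barrier above the reactant. For the step as a whole it gives a reaction energy of -34.1 kcal/mol. For the back reaction it gives a reverse barrier above the separate products that comes to 83.5 kcal/mol.

That leaves the verdicts, item by item. On the new carbon-oxygen bond: the blind forecast of 1.95 Å for C2-O4 at the transition state came out 0.16 Å too long. On the nitrogen-oxygen bond that breaks: the forecast of 1.85 Å for N6-O4 came out 0.02 Å too long, which counts as a hit. On the position of the saddle point: the blind forecast that the transition state would be central holds: the saddle point is central. On the height of the climb: the blind forecast of 42.0 kcal/mol for the barrier came out 7.4 kcal/mol too low.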